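`[CuH:5]<-1(<-[C:2]2N(C)C(C)=C(C)N2C)<-[CH2:3]=[CH:4]1CNC(=O)Nc1nc2c(cc1-c1c(Cl)cccc1Cl)cnc(n2)C`

My organic partner is a terminal alkene, C3-C4, held side-on by Cu5. C4 carries a methylene group that leads to a urea, and the urea ends in a fused nitrogen ring system bearing a dichlorophenyl group. Here is the step: `[CuH:5]<-1(<-[C:2]2N(C)C(C)=C(C)N2C)<-[CH2:3]=[CH:4]1CNC(=O)Nc1nc2c(cc1-c1c(Cl)cccc1Cl)cnc(n2)C>>[Cu:5](<-[C:2]1N(C(C)=C(N1C)C)C)[C@H:4]([CH3:3])CNC(=O)Nc1c(-c2c(Cl)cccc2Cl)cc2c(nc(C)nc2)n1`. The change drawn is an insertion of an alkene into a copper-hydrogen bond that leaves copper on the inner carbon. What else does the metal hold? H5 is bonded to Cu5 as a hydride. In the starting complex Cu5 holds a tetramethyl imidazolylidene carbene. Its carbene carbon, C2, is the atom bonded to Cu5. A neural network potential named OrbMol v2 produced both geometries and energies; OrbMol v2 was fitted to ωB97M-V/def2-TZVPD, and a small network trained at that level on similar steps corrected geometries and energies alike. Which atoms move? As drawn, C3-H5 forms, and Cu5-H5 and Cu5-C3 break. The final drawing gives C4 a defined configuration, with the new methyl group C3 on it. This is one step of the cycle, from a complex treated as already formed. Which way round does the alkene add? The direction of addition was fixed by the drawing and not found by the calculation, and the direction with Cu5 on C3 is not told here. Did any other part of the molecule get a turn? No other reactive group of the molecule was tried. What spin state did I get? All three points were treated with paired spins, as a singlet. Now I read the shape, and I start with the travelling hydrogen. Cu5-H5 is 1.57 Å in the starting form and 1.61 Å at the top of the barrier. C3-H5 is 1.55 Å at the top of the barrier and 1.10 Å in the final form. Next I look at the metal and the alkene carbon. Cu5-C3 measures 2.03 Å at the top of the barrier, against 2.01 Å in the starting form and 2.98 Å in the final form. Then I check the old alkene. C4-C3 passes from 1.39 Å in the starting form to 1.45 Å at the top of the barrier and to 1.53 Å in the final form. Last come the bonds that hold the metal at the end. Cu5-C4 is 1.97 Å in the final form. Cu5-C2 moves from 1.92 Å at the top of the barrier to 1.94 Å in the final form. Now I turn to the energies. The measure is gas-phase electronic energy, from the starting form. The path climbs a 12.5 kcal/mol barrier. The path was traced from a single starting conformer. I take the end of the path next. Counted from the start, the final form is 21.6 kcal/mol lower. One caution stays with me. Zero-point energy is missing from the electronic energies, while a hydrogen moves in this step.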